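`[N-:4]=[N+:2]=[O:8].COC(OC)/[CH:6]=[CH:3]/C`

Which bonds have to be made and broken among O8, N4, C3 and C6 can be read from the reaction as drawn: `[N-:4]=[N+:2]=[O:8].COC(OC)/[CH:6]=[CH:3]/C>>COC(OC)[C@@H:6]1[N:4]=[N:2][O:8][C@H:3]1C`. The step drawn here, read from left to right, is a 1,3-dipolar cycloaddition of nitrous oxide to an alkene. Two molecules stand on the left. Nitrous oxide is an open chain of three atoms, with N2 at its centre, double bonds to N4 and O8, a formal positive charge on N2 and a formal negative charge on N4. The alkene has its double bond between C3 and C6 and is drawn with the E configuration. C3 bears a methyl group and one hydrogen. C6 bears one hydrogen and a dimethoxymethyl group, whose carbon holds two methoxy groups and one hydrogen. Two bonds are new on the product side: O8-C3 and N4-C6. C3-C6 drops to a single bond, and O8-N2 drops to a single bond. The right side holds one neutral molecule, with a five-membered ring of C3, C6, N4, N2 and O8 whose one double bond lies between N4 and N2. In that ring, C3 and C6 are stereocentres, each drawn with a defined configuration. The geometries come from B3LYP-D3(BJ)/def2-SVP and stay the same at both levels; the comparison is of electronic energies in the gas phase; reaction energies are differences between the separate, relaxed molecules of the two sides. The reaction energy of this step is -5.7 kcal/mol at B3LYP/def2-SVP, -10.6 kcal/mol at B3LYP-D3(BJ)/def2-SVP; that is a shift of -4.9 kcal/mol. In this class, with 284 steps counted, the same change of level shifts the reaction energy by -5.0 kcal/mol in the median, by -6.1 kcal/mol to -4.0 kcal/mol in eight of ten; this step, one of those counted, lies inside that span. On a further step of the class, the estimate of the reaction energy at B3LYP-D3(BJ)/def2-SVP is the value at B3LYP/def2-SVP less 5.0 kcal/mol, allowing 1.1 kcal/mol, that span's farthest reach from its median; the margin is on the shift between the two levels alone, not on how accurate either level is. Applied to this step, the rule turns -5.7 kcal/mol into -10.7 kcal/mol (less 5.0 kcal/mol); the value computed at B3LYP-D3(BJ)/def2-SVP is -10.6 kcal/mol; the difference, 0.1 kcal/mol, is inside the margin; if the 5.0 kcal/mol is left out, the gap comes to 4.9 kcal/mol.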